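How high is the barrier for the step `c1(ccc2cc[cH:2][c:3](c2n1)[O:1][C:9](C)(C)[CH:8]=[CH2:4])C(Nc1cccc(C(F)(F)F)c1)=O>>FC(F)(F)c1cccc(c1)NC(=O)c1nc2c(cc1)C=C[C@H:2]([CH2:4][CH:8]=[C:9](C)C)[C:3]2=[O:1]`, and how far have the changing bonds moved at its transition state?

The forecaster reasoned that the ring would have to give up its sextet as C2 took the new bond, and that this would be the main cost of the step. It expected several features to ease that cost. It reasoned that a tertiary, allylic C9-O1 would be weak and would stretch easily. It expected the two methyl groups to stabilise developing positive character at C9. It also thought those methyl groups would raise the energy of the reactant itself. In the forecaster's view the carbocyclic ring of a quinoline would give up less than a benzene ring, since the pyridine ring would keep its own sextet. The forecaster judged the remote amide and anilide groups to be slight influences. It expected the electron-poor ring to make the aryloxy group a better leaving partner. It concluded that these effects would bring the barrier down to one firm figure. The forecaster pictured a dissociative transition state. It expected the tertiary centre to stretch C9-O1 strongly. It also expected a long C4-C2 distance, since the tertiary centre should push the cleavage of C9-O1 beyond the coupling.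

Now let us read the drawn structures together, one bond at a time. In the reactant, O1 joins C3 of the ring to C9, and C9 carries two methyl groups. In the product, C4 is bonded to C2, and O1 is a ketone oxygen on C3. So C4-C2 forms and C9-O1 breaks. C3-C2 turns into a single bond and O1-C3 becomes double. C8-C9 rises to a double bond and C4-C8 becomes a single bond.

The drawing shows the Claisen rearrangement of an allyl aryl ether.

Energies and structures were obtained with the neural network potential OrbMol v2.

Barriers start from the starting minimum, as gas-phase electronic energy.

Let us take the height of the climb next. For this step the calculation shows a barrier of 29.7 kcal/mol. The blind forecast of 29.0 kcal/mol for the barrier lies 0.7 kcal/mol under the calculated value. Beside it stands a reaction energy of 1.2 kcal/mol between the minima at either end. The path began from a single starting conformer.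

Now we can look inside the saddle point. GFN2-xTB supplied the bond orders, of Wiberg's kind. The bond that forms and the bond that breaks show C4-C2 with a bond order of 0.31 in the transition structure and C9-O1 with a bond order of 0.27. In the ring and at the oxygen, the optimised structure shows C3-C2 with a bond order of 1.24 and O1-C3 with a bond order of 1.47. The allyl carbons show C8-C9 with a bond order of 1.38 and C4-C8 with a bond order of 1.52.

That leaves the distances. Take the carbon-oxygen bond that breaks: it shows C9-O1 measuring 1.46 Å at the start of the path, against a C9-O1 distance of 2.10 Å at the saddle point. The guess of 2.30 Å for C9-O1 is 0.20 Å longer than the calculated value. The carbon-carbon bond that forms shows a C4-C2 separation of 1.57 Å in the path's last minimum, against a C4-C2 distance of 2.21 Å at the saddle point. The guess of 2.45 Å for C4-C2 is 0.24 Å longer than the calculated value. The potential approximates ωB97M-V/def2-TZVPD. One shift fitted to DFT on like steps lowered the energy of the saddle point by three tenths of a kcal/mol.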